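The groups around the reacting atoms can be read straight off the drawing: `COc1ccc([C:8]2=[CH:4][C@@H:6]3[C:1](=O)[O:7][C@H:3]2[CH:11]=[CH:5]3)cc1>>O=[C:1]=[O:7].COc1ccc(-[c:8]2[cH:3][cH:11][cH:5][cH:6][cH:4]2)cc1`. The step drawn here, read from left to right, is a retro-Diels-Alder loss of carbon dioxide from the bicyclic adduct of a 2-pyrone and an alkyne. The reactant is a six-membered carbon ring, C3, C8, C4, C6, C5 and C11, bridged across from C3 to C6 by a lactone unit. C3 and C6 are the two bridgeheads, and each carries one hydrogen. C3 holds the ring oxygen O7, and C6 holds the carbonyl carbon C1, which is single-bonded to O7. Between the bridgeheads run two further two-carbon links. One is the C4-C8 double bond, with C8 attached to C3 and C4 attached to C6; C8 carries the para-methoxyphenyl group and C4 a hydrogen. The other is the C5-C11 double bond, with C11 attached to C3 and C5 attached to C6, and a hydrogen on each. The aryl group is the one substituent on the carbon ring, and it stands next to C3, the bridgehead that bears the oxygen. Two bonds break, C6-C1 and C3-O7, and the whole lactone bridge leaves as carbon dioxide, `O=[C:1]=[O:7]`: O7-C1 rises to a double bond, and C1 now bears two doubly bonded oxygens. The six carbons left form a new benzene ring in `COc1ccc(-[c:8]2[cH:3][cH:11][cH:5][cH:6][cH:4]2)cc1`, with one hydrogen on each of C3, C4, C5, C6 and C11 and the para-methoxyphenyl group on C8. Both barriers are electronic energies in the gas phase, counted from the reactant at its lowest located minimum, on geometries from B3LYP-D3(BJ)/def2-SVP. -2.0 kcal/mol: by so much this step's barrier moves from B3LYP-D3(BJ)/def2-SVP, 15.5 kcal/mol, to B3LYP-D3(BJ)/def2-TZVP, 13.5 kcal/mol. The class's own record, 357 steps computed alike: a median move of -1.6 kcal/mol, eight of ten from -2.0 kcal/mol to -1.3 kcal/mol: this step lies at the lower edge of that span. For a next step computed alike expect the barrier at B3LYP-D3(BJ)/def2-TZVP within 0.4 kcal/mol of its barrier at B3LYP-D3(BJ)/def2-SVP plus the class's median: it held in eight of ten or more of these steps. This step itself: 15.5 kcal/mol at B3LYP-D3(BJ)/def2-SVP against 13.5 kcal/mol at B3LYP-D3(BJ)/def2-TZVP, 2.0 kcal/mol apart; with the median added 13.9 kcal/mol, 0.4 kcal/mol apart: within the allowance. This step is itself among the 357 steps counted.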